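`Fc1ccccc1[C:6]1=[C:9](Cl)[C:7](=[O:5])[C:2](=[O:10])[O:4]1>>[O+:10]#[C-:2].Fc1ccccc1[C:6](=[O:4])[C:9](Cl)=[C:7]=[O:5]`

`CC(=O)c1ccc([C:6]2=[C:9](Cl)[C:7](=[O:5])[C:2](=[O:10])[O:4]2)cc1>>CC(=O)c1ccc([C:6]([C:9](Cl)=[C:7]=[O:5])=[O:4])cc1.[C-:2]#[O+:10]`

One class holds both reactions shown: taken from left to right as drawn, either one is a loss of carbon monoxide from a furan-2,3-dione to an alpha-oxoketene.

The single change between the two structures is the group on C6: a 2-fluorophenyl group in the 2-fluorophenyl member, a 4-acetylphenyl group in the 4-acetylphenyl member. The left-hand side of each reaction is one molecule, a five-membered ring of O4, C2, C7, C9 and C6. C2 and C7 are neighbouring carbonyl carbons, with O10 on C2 and O5 on C7; C9 bears the chlorine, and C9-C6 is the ring's double bond. The right-hand side of each reaction is two molecules: carbon monoxide, made up of C2 and O10, and the open-chain alpha-oxoketene, which holds the other ring atoms. In both members O4-C2 and C2-C7 break, and the five-membered ring is gone. C2-O10 rises to a triple bond, O4-C6 rises to a double bond, C7-C9 rises to a double bond, and C9-C6 drops to a single bond. The changed group stands on C6 on both sides of each reaction, and C6 is an atom whose bonds change. Inside that group, the fluorine of the 2-fluorophenyl member sits ortho to the phenyl carbon bonded to C6, and the acetyl group of the 4-acetylphenyl member sits para to it. Neither one stands on or next to an atom whose bonds change, on either side.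

Lower means more negative or less positive, and a lower member is named only where the two differ by more than 1.0 kcal/mol; what is compared throughout is the reaction energy at B3LYP-D3(BJ)/def2-SVP in the gas phase; a reaction energy is, for both members, the difference between the separate, relaxed molecules of the two sides, left-hand side subtracted from right-hand side; reactants and products keep the structures optimised at B3LYP-D3(BJ)/def2-SVP, where their harmonic frequencies are computed as well; the zero-point-corrected energy of a molecule is its electronic energy together with what its harmonic vibrations hold at absolute zero.

In electronic energy, 26.3 kcal/mol is computed as the reaction energy of the 2-fluorophenyl member, 28.8 kcal/mol as that of the 4-acetylphenyl member; the difference comes to 2.5 kcal/mol, and the lower value belongs to the 2-fluorophenyl member.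

In the zero-point-corrected energy the reaction energy of the 2-fluorophenyl member is 22.2 kcal/mol and that of the 4-acetylphenyl member 24.6 kcal/mol: the 2-fluorophenyl member is lower in reaction energy by 2.4 kcal/mol.

On paper, the 4-acetylphenyl member's reaction forwards and the 2-fluorophenyl member's backwards add up to an exchange, whose energy is the 4-acetylphenyl member's reaction energy less the 2-fluorophenyl member's.

The 2-fluorophenyl member's reaction energy shifts by -4.1 kcal/mol between electronic energy and the zero-point-corrected energy; the 4-acetylphenyl member's shifts by -4.2 kcal/mol; the difference was +2.5 kcal/mol and becomes +2.4 kcal/mol: a change of 0.1 kcal/mol.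

For 387 counted pairs from 281 reactions of the class, signs aside, the median is 4.3 kcal/mol for a reaction energy's shift and 0.1 kcal/mol for a difference's change, and 0.2 kcal/mol bounds the change in eight pairs out of ten; a lower member is named in electronic energy in 227 pairs; in the zero-point-corrected energy that member stays lower in 222, gives way in none, and the call is too close in 5; the pairs counted for the class include this pair.

On a further pair from this class, the difference in the zero-point-corrected energy can be put equal to the one in electronic energy, a rule that is off by 0.2 kcal/mol or less eight times out of ten; the lower member stays the lower in 222 of 227 pairs that can be ranked; a difference changes by 0.1 kcal/mol in the median, a reaction energy on its own shifts by 4.3 kcal/mol: at least twice as much; whether the harmonic treatment is right in itself, these counts do not say.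

This pair's own difference changes by 0.1 kcal/mol between the two settings, within the rule's 0.2 kcal/mol; and the 2-fluorophenyl member keeps the lower reaction energy from electronic energy to the zero-point-corrected energy.

How often such an estimate holds was counted on some computed cases of the class; for further cases it may hold less often.

On the same geometries the more reliable ωB97M-V/def2-TZVP gives electronic reaction energies of +18.5 kcal/mol for the 2-fluorophenyl member and +20.1 kcal/mol for the 4-acetylphenyl member.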